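What changes in the step `C=[C:9](N)/[C:7](=[CH:5]/C(N)=O)[NH2:6]>>C=[C:9](N)[CH:5](C(N)=O)[C-:7]=[NH2+:6]`, and what does its barrier come to at two levels of theory? C7 carries an amino group, with nitrogen N6, and no hydrogen; C5, its doubly bonded neighbour, carries one hydrogen and a carboxamide group; C9, singly bonded to C7, carries a second amino group and is doubly bonded to a methylene end. Its class: steps of two public data sets, computed anew, in which bonds between the same elements form, break and change their order in the same pattern. The reactant is an open-chain diene: its two carbon-carbon double bonds, the one from C9 to the methylene end and C7-C5, are joined through C7-C9, and the carboxamide group stands at the far end of the chain from the methylene carbon. In the step, C9 leaves C7 and attaches to the neighbouring C5, taking its amino group and its methylene end with it. C7-C9 breaks and C9-C5 forms. C7-C5 drops to a single bond, and C7-N6 rises to a double bond. No hydrogen changes its place, and the double bond from C9 to the methylene end stands in both structures as drawn. At the saddle point, three of the four labelled atoms, C5, C7 and C9, form a ring, and C7-N6 lies outside that ring. In the product, C5 bears four neighbours: C7, C9, its hydrogen and the carboxamide carbon. C7 is left with two neighbours, C5 and N6, and carries a formal negative charge, while N6 carries a formal positive charge and two hydrogens. On geometries from B3LYP-D3(BJ)/def2-SVP throughout: electronic energies in the gas phase, with barriers from the minimum at the reactant end of the path. -0.3 kcal/mol: by so much this step's barrier moves from M06-2X/def2-TZVP, 81.9 kcal/mol, to ωB97M-V/def2-TZVP, 81.6 kcal/mol. Its class, 116 steps computed alike, has a median of -0.3 kcal/mol for that change, with eight of ten from -1.1 kcal/mol to +0.6 kcal/mol: this step lies inside that span. The class's median move, -0.3 kcal/mol, is small: what counts on a next step of this class computed alike is the allowance: the barrier at M06-2X/def2-TZVP with the median added came within 0.9 kcal/mol of the barrier at ωB97M-V/def2-TZVP in eight of ten or more of these steps. On this step itself 81.9 kcal/mol with the median added gives 81.6 kcal/mol, 0.0 kcal/mol from the 81.6 kcal/mol at ωB97M-V/def2-TZVP: within that allowance; without the median added the miss is 0.3 kcal/mol; this step is itself among the 116 steps counted.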